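I begin where the first thought began, with the drawing alone: `C[Si](C)(C)Oc1ccc(-[c:9]2[n:8][s:3][c:4](=O)[o:6]2)s1>>C[Si](C)(C)Oc1ccc([C:9]#[N+:8][S-:3])s1.O=[C:4]=[O:6]`. The forecaster thought of one ring splitting into two fragments. The step drawn here, read from left to right, is a loss of carbon dioxide from a 1,3,4-oxathiazol-2-one to a nitrile sulfide.

I read the left side. The ring has five atoms, in the order C9, N8, S3, C4, O6, and O6 closes back onto C9. C9 carries a thiophene ring, and that thiophene carries a silyloxy group. C4 carries the carbonyl oxygen. Now the right side. The thiophene ends in a chain of C9, N8 and S3, with a formal plus on N8 and a formal minus on S3. C4 and O6 leave with the carbonyl oxygen as carbon dioxide. Two bonds break: C9-O6 and S3-C4. That much is certain. The rest is expectation, and I keep it apart.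

The forecaster reasoned that the two ring bonds were unequal. It thought S3-C4 long and weak from the outset. The forecaster argued that cleaving it would leave sulfur as a soft anionic end. The developing nitrilium should stabilise that end. So S3-C4 should run ahead. The forecaster judged C9-O6 shorter and stiffer. That bond should lag. The forecaster expected it to stretch less far beyond its equilibrium value than S3-C4. The forecaster concluded that the sulfur-carbon distance would be the greater of the two.

Next, the height of the climb. The forecaster reasoned that the silyloxy group would feed electron density into the forming carbon-nitrogen triple bond. That should lower the barrier somewhat. The forecaster assumed that a thermal fragmentation of this ring would need strong heating. It inferred a firm figure for the barrier from that.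

Last, the look of the saddle point. The forecaster pictured both bonds as substantially but incompletely broken there. The forecaster reasoned that the enthalpy would run uphill while entropy would assist. It concluded that the transition state should be central.

I stop there and turn to the calculation. One bond at a time.

I start with the carbon-oxygen bond. The calculation opens the path with a C9-O6 distance of 1.37 Å at the reactant end of the path. The optimised saddle structure then has a C9-O6 distance of 2.05 Å at the transition state. The forecast of 1.90 Å for C9-O6 is 0.15 Å shorter than the calculated value and counts as a hit.

Now the sulfur-carbon bond. Here I find an S3-C4 distance of 1.79 Å at the reactant end of the path. Next comes an S3-C4 distance of 2.13 Å at the transition state. The forecast of 2.40 Å for S3-C4 is 0.27 Å longer than the calculated value.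

Distances alone leave me unsure how much bonding remains. How far has each bond come? By bond order is meant the Wiberg bond order in the IAO basis, by charge the IAO charge, at B3LYP-D3(BJ)/def2-SVP. The computed structure has C9-O6 with a bond order of 0.27 at the transition state and S3-C4 with a bond order of 0.58. C9-O6 has covered 74% of the way to its product bond order, and S3-C4 has covered 45% of the way to its product bond order. The two breaking bonds have made 59% of their change in bond order on average. The blind forecast that the transition state would be central holds: the transition state is central.

I want the sequence next. At the transition state, S3-C4 is less advanced than C9-O6. Along the path C9-O6 changes before S3-C4. The blind forecast that S3-C4 would run ahead, with C9-O6 lagging and stretching less, does not hold. The path runs in one stage.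

What does the motion across the saddle look like? The structure has a single imaginary frequency of 394i cm-1. C9-O6 makes up 65% of the stretching of the two breaking bonds in the imaginary mode, and S3-C4 makes up 35% of the stretching of the two breaking bonds in the imaginary mode.

I also check the bonds that stay. The computed saddle structure has C9-N8 with a bond order of 2.16 at the transition state and C4-O6 with a bond order of 1.52.

Then the atoms that leave as carbon dioxide. For the carbon I note a charge of 0.37 e on C4 at the reactant end of the path and a charge of 0.50 e on C4 at the transition state. For the oxygen I note a charge of -0.30 e on O6 at the reactant end of the path and a charge of -0.44 e on O6 at the transition state.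

The geometry is settled, so I commit to it and go on to the energies. What follows is free energy (low modes after Grimme, 1 atm) at ωB97M-V/def2-TZVP on geometries from B3LYP-D3(BJ)/def2-SVP in the gas phase wherever nothing else is named, with each barrier counted from the minimum at the reactant end of the path.

I take the two ends of the path. Between them the calculation places a 13.3 kcal/mol reaction energy in free energy (low modes after Grimme, 1 atm) between the minima at the two ends of the path at ωB97M-V/def2-TZVP//B3LYP-D3(BJ)/def2-SVP in the gas phase.

Now the climb itself. The computed profile has a barrier of 37.5 kcal/mol in free energy (low modes after Grimme, 1 atm) above the minimum at the reactant end of the path at ωB97M-V/def2-TZVP//B3LYP-D3(BJ)/def2-SVP in the gas phase. The blind forecast of 33.0 kcal/mol for the barrier in free energy (low modes after Grimme, 1 atm) above the minimum at the reactant end of the path at ωB97M-V/def2-TZVP//B3LYP-D3(BJ)/def2-SVP in the gas phase lies 4.5 kcal/mol under the calculated value.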